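`[c:1]1(-[c:3]2[n:6]c3c(n[c:8]2[Cl:4])cccc3)[c:5](/[CH:9]=[CH:10]/C(=O)OC)n(C(C)C)c2ccc(OC)[cH:2][c:7]12`

A: Begin with the neighbours of C1-C3 in this compound: `[c:1]1(-[c:3]2[n:6]c3c(n[c:8]2[Cl:4])cccc3)[c:5](/[CH:9]=[CH:10]/C(=O)OC)n(C(C)C)c2ccc(OC)[cH:2][c:7]12`.

B: Around C1-C3, C7 belongs to a fused ring, C5 bears an alkene or imine carbon, N6 is bare and C8 bears a chlorine. C1 lies in the five-membered ring of an indole whose nitrogen carries an isopropyl group, and C3 lies in the pyrazine ring of a quinoxaline.

A: Where do our geometries and energies come from?

B: The neural network potential OrbMol v2 yielded both geometries and energies.

A: And what kind of motion are we following?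

B: No bond forms or breaks: this is a rotation around the bond that joins two aromatic rings, through the plane.

A: Which atoms meet on the way through?

B: Going through the plane brings C5 past N6 and C7 past C8. The chain C9-C10 on C5 ends in a methyl ester. H2 sits on the benzene ring carbon beside C7, and that ring also carries a methoxy group.

A: Does that ester arm stay still during the turn?

B: The group joined through C9-C5 turns as well.

A: How far do the rings turn, and does the joining bond respond?

B: The twist of one ring against the other is about 60° in the form it leaves, 1° at the saddle and about 55° in the form it reaches. The torsion angle C5-C1-C3-C8 measures -178° in the transition structure. C1-C3 passes from 1.47 Å in the form it leaves to 1.48 Å at the transition state and to 1.47 Å in the form it reaches.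

A: How tight do the two edges get?

B: At the saddle point, where C5 meets N6, C9···N6 is down to 2.46 Å. On the edge where C7 faces C8, the closest contact at the transition state is H2···Cl4 at 2.33 Å.

A: Does the framework splay open to make room?

B: The angle C7-C1-C3 is 127° in the form it leaves, 138° at the saddle point and 128° in the form it reaches.

A: What does the crossing cost?

B: The measure is gas-phase electronic energy, from the starting form, unless noted. The path runs over a saddle point 10.4 kcal/mol above the start in electronic energy, and the molecule faces a free energy barrier of 11.5 kcal/mol at 298 K (low modes after Grimme). One starting conformer lies behind the barrier.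

A: Where does the turn finish?

B: The end lies at 0.6 kcal/mol in electronic energy against the start, which counts as level. The free energy of the step at 298 K comes to 1.0 kcal/mol.

A: What did the model learn from?

B: The potential was trained to match ωB97M-V in def2-TZVPD.

A: Do we have the other way through the plane, with the edges paired differently?

B: The passage with C5 facing C8 was not computed.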